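The bonds to be made in `Cl[C:9]#[N+:2][O-:4].O=C1CC[CH:6]=[C:8]1Br>>O=C1CC[C@H:6]2[C:9](Cl)=[N:2][O:4][C@@:8]12Br` are C9-C6 and O4-C8. No bond breaks outright in the drawing, and every atom of both partners reappears in the product. Two further bonds change their drawn order in the same step: C9-N2 drops to a double bond, and C6-C8 drops to a single bond. O4-N2 is drawn as a single bond on both sides of the arrow. N2 bears a formal positive charge and O4 a formal negative one in the reactant, whereas the product as drawn bears no formal charge.

Take the partners one at a time. The nitrile oxide `[O-:4][N+:2]#[C:9]Cl` is a chain of three heavy atoms, C9, N2 and O4, with a chlorine on C9. The other partner, `O=C1CC[CH:6]=[C:8]1Br`, is a five-membered ring ketone whose one carbon-carbon double bond is C6-C8. C8 carries the bromine and is joined directly to the carbonyl carbon, while C6 carries a hydrogen and is joined to a methylene group. The ends of the chain, C9 and O4, must each meet one end of that double bond. Two pairings are open, and the one drawn joins C9 to C6 and O4 to C8. At the saddle point the reacting atoms form a ring of five atoms: C9, N2, O4, C8 and C6.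

The product `O=C1CC[C@H:6]2[C:9](Cl)=[N:2][O:4][C@@:8]12Br` is bicyclic, with two five-membered rings sharing C6-C8. The chlorine stays on C9 and the bromine on C8, which now carries four non-hydrogen substituents. The carbonyl group and the two methylene groups are drawn unchanged. C6 and C8 are both drawn as stereocentres.

How high is the barrier to this one step? No structure was relaxed in a solvent: each number there rests on single points at the gas-phase geometries and is set against the gas phase; energies are electronic, at B3LYP-D3(BJ)/def2-SVP, the barrier counted from the complex of the two partners; 0.5 kcal/mol or less counts as about the same. For this step the calculation gives a barrier of 13.2 kcal/mol in the gas phase. With the conductor-like model, acetonitrile lowers the barrier by 1.9 kcal/mol; toluene lowers it by 0.8 kcal/mol. With SMD, acetonitrile lowers the barrier by 2.1 kcal/mol; toluene lowers it by 0.7 kcal/mol. For each solvent the two continuum models, the conductor-like one and SMD, give barriers within 0.5 kcal/mol of each other. Charges are IAO charges. The labelled atoms are C9, N2 and O4 of the nitrile oxide and C6 and C8 of the ring ketone; at them C9-C6 and O4-C8 form, C9-N2 drops to a double bond, and C6-C8 drops to a single bond. At the transition state the labelled atoms bear 0.20 e less charge, signs aside, than at the reactant end of the path. In every 100 steps computed alike whose labelled atoms bear over 0.10 e less charge, signs aside, at the transition state, acetonitrile in the conductor-like model lowers the barrier in 31, raises it in 33 and leaves it about the same in 36: this step belongs to the 31 with the lower barrier; in SMD acetonitrile lowers this step's barrier.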